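`C=[C:6](C)[O:9][CH2:1]/[N:7]=C/O`

Groups on the reacting atoms, read off the drawing: C6 is an alkene carbon carrying a methyl group and a terminal methylene, O9 links it to the methylene carbon C1, and C1 is bonded to N7, the nitrogen of a carbon-nitrogen double bond whose carbon bears a hydroxyl group and one hydrogen. The reaction as drawn: `C=[C:6](C)[O:9][CH2:1]/[N:7]=C/O>>[O:9]=[CH2:1].C=[C:6](C)/[N:7]=C\O`. In this step, as in every member of its class, a carbon-nitrogen bond forms, a carbon-nitrogen bond breaks, a carbon-oxygen bond breaks and a carbon-oxygen single bond becomes a double bond; the members are steps that start from one molecule, all from two public data sets and recomputed here. For the class it counts which bonds change and which of them share an atom, nothing else in the molecule; no member has more than 10 non-hydrogen atoms. The reactant is one acyclic molecule: an enol ether on the C6 side of O9, and a formimidic acid carrying its substituent on nitrogen on the far side of C1. C6 and N7 have no bond between them in the reactant; they stand three bonds apart, through O9 and C1. At the saddle point the reacting atoms C6, O9, C1 and N7 form a ring of four atoms. The step takes one molecule to two. C6-N7 is the new bond, and C6 now bears nitrogen where it bore oxygen. C6-O9 and C1-N7 break, C1-O9 rises to a double bond, and C1 and O9 leave as formaldehyde. Counted from the minimum at the reactant end of the path: electronic energies, gas phase, geometries from B3LYP-D3(BJ)/def2-SVP throughout. The barrier of this step: 68.7 kcal/mol at M06-2X/def2-TZVP; 66.2 kcal/mol at ωB97M-V/def2-TZVP; the move, -2.5 kcal/mol. Of its class 128 steps are computed alike: for them that move has a median of -2.5 kcal/mol, and eight of ten lie between -3.8 kcal/mol and -1.5 kcal/mol: this step lies inside that span. To estimate the barrier at ωB97M-V/def2-TZVP of a next step computed alike, take its barrier at M06-2X/def2-TZVP, add the median of the class and keep 1.3 kcal/mol as allowance; eight of ten or more of the counted steps lay inside. Taken as it is, this step's barrier at M06-2X/def2-TZVP misses the one at ωB97M-V/def2-TZVP by 2.5 kcal/mol; once the median is added the distance is 0.0 kcal/mol (the sum: 66.2 kcal/mol): within the allowance. This step is itself among the 128 steps counted.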